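Study notes, two reactions as drawn: `C[C:4](=[S:8])[O:1][c:3]1ccccc1-c1cccc(C#N)c1>>C[C:4]([S:8][c:3]1ccccc1-c1cccc(C#N)c1)=[O:1]` and `C[C:4](=[S:8])[O:1][c:3]1ccccc1Oc1ccccc1>>C[C:4]([S:8][c:3]1ccccc1Oc1ccccc1)=[O:1]`. One class holds both reactions shown: taken from left to right as drawn, either one is a 1,3 shift of an aryl group from oxygen to sulfur in O-aryl thiono compounds.

One single change separates the two structures: where the 3-cyanophenyl member has a 3-cyanophenyl group, the phenoxy member has a phenoxy group. Left-hand side, in both: a benzene ring whose carbon C3 carries O1, with O1 singly bonded to C4, and C4 carrying a methyl group and a double bond to S8. Right-hand side, in both: an isomer of the left-hand side, in which C3-S8 is a new bond and C3-O1 is lost, leaving sulfur on the ring. C4-S8 drops to a single bond, and O1-C4 rises to a double bond. The changed group stands on the ring carbon next to C3, on both sides of each reaction. That places it next to an atom whose bonds change, with O1 as the neighbouring substituent on the left-hand side and S8 on the right-hand side. None of the group's own atoms is among the labelled ones. In the 3-cyanophenyl member, the group is a second benzene ring joined straight to that ring carbon by a carbon-carbon bond, with the cyano group meta to the link. In the phenoxy member, an ether oxygen stands on that ring carbon and carries an unsubstituted phenyl ring.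

Reactants and products keep the structures optimised at B3LYP-D3(BJ)/def2-SVP, where their harmonic frequencies are computed as well; a difference of 1.0 kcal/mol or less is too close to call; above that, the lower reaction energy is the more negative or less positive one; the level B3LYP-D3(BJ)/def2-SVP and the gas phase are common to the four reaction energies; right-hand side less left-hand side, taken between the reactant and the product, each at its lowest located minimum: that is either member's reaction energy; in the zero-point-corrected energy each molecule's electronic energy is raised by the zero-point energy of its harmonic vibrations. In electronic energy the reaction energy of the 3-cyanophenyl member is -10.0 kcal/mol and that of the phenoxy member -11.9 kcal/mol, so that the phenoxy member lies 1.9 kcal/mol lower. For the reaction energy in the zero-point-corrected energy the calculation returns -10.8 kcal/mol for the 3-cyanophenyl member and -12.6 kcal/mol for the phenoxy member: a difference of 1.8 kcal/mol, and the phenoxy member lies lower. Run the phenoxy member's reaction forwards and the 3-cyanophenyl member's backwards, on paper: the energy of that exchange is the phenoxy member's reaction energy less the 3-cyanophenyl member's. As the kind of energy changes, the 3-cyanophenyl member's reaction energy shifts by -0.8 kcal/mol, the phenoxy member's by -0.7 kcal/mol; the difference between the two changes by 0.1 kcal/mol, from -1.9 kcal/mol to -1.8 kcal/mol. For this class the count runs over 160 pairs, which draw on 145 reactions: a reaction energy shifts by 0.6 kcal/mol in the median, a difference by 0.1 kcal/mol (sizes only); eight in ten differences change by 0.1 kcal/mol at most; for the 60 pairs that can be ranked in electronic energy, the ranking in the zero-point-corrected energy is the same in 57, reversed in none and too close to call in 3; the pairs counted for the class include this pair. In the case of one more pair from this class, the difference in electronic energy serves as the estimate in the zero-point-corrected energy, to within 0.1 kcal/mol eight times out of ten; the ranking is kept in 57 of 60 ranked pairs; single reaction energies are shifted at least twice as much, 0.6 kcal/mol against 0.1 kcal/mol in the median; the accuracy of the harmonic treatment is not what these counts test. In this pair the difference changes by 0.1 kcal/mol, within the rule's 0.1 kcal/mol; in electronic energy as in the zero-point-corrected energy, the lower reaction energy belongs to the phenoxy member.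

How often such an estimate holds was counted on some computed cases of the class; for further cases it may hold less often.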